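The phenoxy member is `c1ccc(O[C@H:9]([CH2:3][CH:7]=[CH2:4])[CH:8]=[CH2:1])cc1>>c1ccc(O/[CH:9]=[CH:8]/[CH2:1][CH2:4][CH:7]=[CH2:3])cc1`, and the isopropoxy member is `CC(C)O[C@@H:9]([CH2:3][CH:7]=[CH2:4])[CH:8]=[CH2:1]>>CC(C)O/[CH:9]=[CH:8]/[CH2:1][CH2:4][CH:7]=[CH2:3]`. One class holds both reactions shown: taken from left to right as drawn, either one is a Cope rearrangement.

The single change between the two structures is the group on C9: a phenoxy group in the phenoxy member, an isopropoxy group in the isopropoxy member. The left-hand side of each reaction is an open-chain ether whose carbon chain runs C1, C8, C9, C3, C7, C4; C9 carries hydrogen, the oxygen of the varied group, a vinyl group made up of C8 and C1, and an allyl group made up of C3, C7 and C4. The right-hand side of each reaction is an open-chain ether whose carbon chain runs C9, C8, C1, C4, C7, C3. In both reactions the right-hand side has the new single bond C4-C1, and the bond C3-C9 is lost. C9-C8 and C7-C3 each rise to a double bond, and C8-C1 and C4-C7 each drop to a single bond. On both sides the oxygen of the varied group is bonded directly to C9, an atom whose bonds change; on the right-hand side, that oxygen and C1 stand trans across C9-C8. The phenyl ring and the isopropyl carbons sit further off, beyond the oxygen.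

A difference of 1.0 kcal/mol or less is too close to call; above that, the lower reaction energy is the more negative or less positive one; both reaction energies are defined alike: the difference between the reactant and the product, each at its lowest located minimum, with the left-hand side subtracted; the same structures, those optimised at B3LYP-D3(BJ)/def2-SVP, are used at both levels; the reaction energies compared are electronic ones, for the gas phase. At M06-2X/def2-TZVP the reaction energy of the phenoxy member is -1.5 kcal/mol and that of the isopropoxy member -2.9 kcal/mol; the two differ by 1.4 kcal/mol, with the isopropoxy member the lower. The phenoxy member's reaction energy at ωB97M-V/def2-TZVP amounts to -1.2 kcal/mol, the isopropoxy member's to -2.1 kcal/mol, 0.9 kcal/mol from each other: no lower member is named. The difference, the isopropoxy member's reaction energy less the phenoxy member's, is itself a reaction energy: that of a formal exchange, the isopropoxy member's reaction run forwards and the phenoxy member's run backwards. The step from M06-2X/def2-TZVP to ωB97M-V/def2-TZVP changes the reaction energy of the phenoxy member by +0.3 kcal/mol and that of the isopropoxy member by +0.8 kcal/mol; the difference between the two changes by 0.5 kcal/mol, from -1.4 kcal/mol to -0.9 kcal/mol. For 247 pairs from 191 reactions of the class, this change of level shifts a reaction energy by 0.4 kcal/mol and the difference within a pair by 0.4 kcal/mol, median sizes; in eight pairs out of ten the difference changes by at most 0.7 kcal/mol; ranking is possible at M06-2X/def2-TZVP for 178 pairs: at ωB97M-V/def2-TZVP the ranking comes out the same in 159, opposite in none, too close to call in 19; this pair was itself counted. If a further pair from the class is to be judged, take the difference as it stands at M06-2X/def2-TZVP and use that value at ωB97M-V/def2-TZVP: eight pairs out of ten stay within 0.7 kcal/mol; the ranking is kept in 159 of 178 ranked pairs; in this class one reaction energy alone shifts no more than a difference changes: 0.4 kcal/mol against 0.4 kcal/mol in the median; whether either level is right in itself, these counts do not say. The rule, applied to this pair, misses by 0.5 kcal/mol, within the 0.7 kcal/mol allowed; at M06-2X/def2-TZVP the lower reaction energy belongs to the isopropoxy member; at ωB97M-V/def2-TZVP the call is too close.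

How often such an estimate holds was counted on some computed cases of the class; for further cases it may hold less often.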